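Let us begin with what is drawn on the board. In `CC[C:6]#[N+:5][CH2-:4]` an ethyl group sits on C6, N5 stands next to it, and C4 is a methylene end. N5 carries the formal positive charge and C4 the formal negative one. The partner is `CC[CH:7]=[C:3](C)C`: C3 carries two methyl groups, and C7 carries an ethyl group and one hydrogen. The drawn product is `CC[C:6]1=[N:5][CH2:4][C@@H:7](CC)[C:3]1(C)C`, a five-membered ring. Tracing the labels, we see that C6-C3 is a new bond, C4-C7 is a new bond, C6-N5 drops from a triple to a double bond, and C3-C7 drops to a single bond. So the two methyl groups end up on the ring carbon bonded to C6, and the ethyl group of the alkene sits on the ring carbon bonded to C4.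

The step drawn here, read from left to right, is a 1,3-dipolar cycloaddition of a nitrile ylide to an alkene.

We have the saddle point and the minima on both sides optimised at B3LYP-D3(BJ)/def2-SVP; every other level here is a single point on those geometries. How high is the barrier at this saddle point, and what does the reaction energy come to? How far does each number differ from one level to another?

We start with the level of the geometries. The level is B3LYP-D3(BJ)/def2-SVP in the gas phase, the energies are given in electronic energy and a barrier is counted from the separated molecules, unless something else is named. For this saddle point the calculation finds a 6.8 kcal/mol barrier in electronic energy above the separated molecules at B3LYP-D3(BJ)/def2-SVP in the gas phase. For the change from left to right we write down a reaction energy that comes to -69.4 kcal/mol in electronic energy between the separate, relaxed molecules of the two sides at B3LYP-D3(BJ)/def2-SVP in the gas phase.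

Now we keep the structures and take the next line on the board. This single point gives a 14.8 kcal/mol barrier in electronic energy above the separated molecules at B3LYP/6-31G(d)//B3LYP-D3(BJ)/def2-SVP in the gas phase. Beside it we note a reaction energy that comes to -62.1 kcal/mol in electronic energy between the separate, relaxed molecules of the two sides at B3LYP/6-31G(d)//B3LYP-D3(BJ)/def2-SVP in the gas phase. From B3LYP-D3(BJ)/def2-SVP to B3LYP/6-31G(d)//B3LYP-D3(BJ)/def2-SVP the barrier, counted from the separated molecules, rises by 8.0 kcal/mol; both barriers are in electronic energy in the gas phase.

We stay with the same basis set and write M06-2X/6-31G(d) underneath. Here the saddle point comes out with a 7.3 kcal/mol barrier in electronic energy above the separated molecules at M06-2X/6-31G(d)//B3LYP-D3(BJ)/def2-SVP in the gas phase. The step as a whole has a reaction energy that comes to -80.1 kcal/mol in electronic energy between the separate, relaxed molecules of the two sides at M06-2X/6-31G(d)//B3LYP-D3(BJ)/def2-SVP in the gas phase. From B3LYP-D3(BJ)/def2-SVP to M06-2X/6-31G(d)//B3LYP-D3(BJ)/def2-SVP the barrier, counted from the separated molecules, moves by 0.5 kcal/mol: the two values count as about the same; both barriers are in electronic energy in the gas phase.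

Two lines remain, ωB97X-D/def2-SVP and ωB97X-D/6-311+G(d,p): one functional with two basis sets. The first of them yields an 8.9 kcal/mol barrier in electronic energy above the separated molecules at ωB97X-D/def2-SVP//B3LYP-D3(BJ)/def2-SVP in the gas phase. Next to that goes a reaction energy that comes to -79.8 kcal/mol in electronic energy between the separate, relaxed molecules of the two sides at ωB97X-D/def2-SVP//B3LYP-D3(BJ)/def2-SVP in the gas phase. From B3LYP-D3(BJ)/def2-SVP to ωB97X-D/def2-SVP//B3LYP-D3(BJ)/def2-SVP the barrier, counted from the separated molecules, rises by 2.1 kcal/mol; both barriers are in electronic energy in the gas phase.

We finish the column with the other basis set, which brings a 9.5 kcal/mol barrier in electronic energy above the separated molecules at ωB97X-D/6-311+G(d,p)//B3LYP-D3(BJ)/def2-SVP in the gas phase. For the step as a whole we enter a reaction energy that comes to -77.6 kcal/mol in electronic energy between the separate, relaxed molecules of the two sides at ωB97X-D/6-311+G(d,p)//B3LYP-D3(BJ)/def2-SVP in the gas phase. From B3LYP-D3(BJ)/def2-SVP to ωB97X-D/6-311+G(d,p)//B3LYP-D3(BJ)/def2-SVP the barrier, counted from the separated molecules, rises by 2.7 kcal/mol; both barriers are in electronic energy in the gas phase.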